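`[H]/N=[CH:4]\[C@@H:2](C)[C:8](=O)[NH:7]C`

C2 carries a methyl group and a hydrogen and stands between the imine carbon C4 and the amide carbonyl carbon C8. The amide nitrogen N7 on C8 bears a methyl group of its own, and the imine nitrogen on C4 bears a hydrogen. The step as drawn is `[H]/N=[CH:4]\[C@@H:2](C)[C:8](=O)[NH:7]C>>C[CH:2]=[C:8]=O.[H]/N=[CH:4]\[NH:7]C`. N7-C4 forms, C2-C4 breaks, N7-C8 breaks and C2-C8 rises to a double bond. The reacting atoms C2, C4, C8 and N7 make up a ring of four atoms at the transition state.

From these structures the forecaster reasoned that N7 would be the only nucleophilic centre available (a mistake, as the imine nitrogen and the amide oxygen are both more nucleophilic) and that C4 would be an electrophilic imine carbon. It expected the first event to be a nucleophilic approach of N7 to C4. The forecaster inferred that N7-C4 would change before C2-C4. The forecaster expected C2-C4 to stretch only once the new bond was largely in place. N7-C8 was thought to be the strongest of the three and should release last. The forecaster pictured one transition state with two recognisable stages on the path, addition and then fragmentation. The forecaster concluded that the transition state should sit roughly midway because the bond-forming event would come first. The forecaster expected the barrier to carry the cost of a four-membered cyclic transition state, of lost amide and imine conjugation and of a new cumulene, though it was mistaken about the imine, which sits on the saturated C2 and has no conjugation to lose.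

Now to the calculation: energies are given in electronic energy at B3LYP-D3(BJ)/def2-SVP in the gas phase, unless something else is named, and a barrier is counted from the minimum at the reactant end of the path. By bond order is meant the Wiberg bond order in the IAO basis, by charge the IAO charge. The atoms to watch are N7 and C4, with C2 and C8 beside them. In the calculation, at 2% of the stretch of the path in which the bonds change the electronic energy at B3LYP-D3(BJ)/def2-SVP in the gas phase is 21.3 kcal/mol above the minimum at the reactant end of the path, with N7-C4 at 2.33 Å (bond order 0.06), C2-C4 at 1.56 Å (0.95), N7-C8 at 1.40 Å (1.11).

Where does the transition state lie? The transition state lies at 41% of the stretch of the path in which the bonds change. The atom to watch at this point is C4. At 41% of the stretch of the path in which the bonds change the electronic energy at B3LYP-D3(BJ)/def2-SVP in the gas phase is 71.3 kcal/mol above the minimum at the reactant end of the path, with N7-C4 at 1.71 Å (bond order 0.62), C2-C4 at 2.07 Å (0.44), N7-C8 at 1.54 Å (0.79). The point at 41% of that stretch is not the path's end: its energy stands 44.8 kcal/mol above the minimum at the product end of the path. The step carries a 26.5 kcal/mol reaction energy in electronic energy between the minima at the two ends of the path at B3LYP-D3(BJ)/def2-SVP in the gas phase.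

How high is the climb to the transition state? The climb comes out as a barrier in electronic energy above the minimum at the reactant end of the path at B3LYP-D3(BJ)/def2-SVP in the gas phase that comes to 71.3 kcal/mol, with a barrier in electronic energy above the minimum at the reactant end of the path at ωB97M-V/def2-TZVP//B3LYP-D3(BJ)/def2-SVP in the gas phase that comes to 74.5 kcal/mol beside it. On the height of this climb, the blind forecast of 50.0 kcal/mol for the barrier in electronic energy above the minimum at the reactant end of the path at B3LYP-D3(BJ)/def2-SVP in the gas phase lies 21.3 kcal/mol under the calculated value. At C4, at the transition state, C2-C4 and N7-C4 are about equally far along. The blind forecast that the transition state would be central holds: judged by how far the bond changes have come, the transition state is central.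

Do the bonds change together or one after the other? Along the path C2-C4 changes before N7-C8. In detail, C2-C4 is half changed at 39% of the stretch of the path in which the bonds change, while N7-C8 is half changed at 61% of that stretch. On the new bond, N7-C4 is half changed at 40% of that stretch. For the pair N7-C4 and C2-C4, the blind forecast that N7-C4 would change before C2-C4 along the path stays open: the calculation does not settle it. Turning to the shape of the path, the forecast that the path would run in two stages does not hold: the path has a single stage.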